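Bonds to make and break in `CC(C)[C@:1]1(C)[O:4][O:3][O:5][CH2:7]1>>[O:5]=[CH2:7].CC(C)/[C:1](C)=[O+:4]/[O-:3]`: C1-C7 and O3-O5 break. The step drawn here, read from left to right, is a cycloreversion of a primary ozonide to a carbonyl oxide and a carbonyl compound. The left side, `CC(C)[C@@:1]1(C)[CH2:7][O:5][O:3][O:4]1`, is one five-membered ring of two carbons and three oxygens, the oxygens in an unbroken chain. C1 is a ring carbon bearing a methyl and an isopropyl group, drawn as a stereocentre, and C7 is the ring's methylene. The right side holds two separate molecules, and no bond in them joins atoms that were apart on the left. `[CH2:7]=[O:5]` is formaldehyde, made of C7 with its two hydrogens and O5, and O5-C7 rises to a double bond. `C/[C:1](=[O+:4]\[O-:3])C(C)C` is the carbonyl oxide built on C1, O4 and O3. There C1-O4 rises to a double bond, O4 bears the formal positive charge and O3 the formal negative charge. The drawing gives one geometric isomer about that double bond. The comparison is of electronic energies in the gas phase; reaction energies are differences between the separate, relaxed molecules of the two sides; the geometries come from B3LYP-D3(BJ)/def2-SVP and stay the same at both levels. This step's reaction energy reads -1.4 kcal/mol at B3LYP-D3(BJ)/def2-SVP and 1.5 kcal/mol at ωB97M-V/def2-TZVP; the shift is +2.9 kcal/mol; so the reaction energy changes sign with the level. For this class (31 counted steps), the shift has its median at +3.5 kcal/mol; +2.5 kcal/mol to +4.1 kcal/mol holds eight of ten; among those counted, this step lies inside that span. As to a further step of the class, the estimate of the reaction energy at ωB97M-V/def2-TZVP is the value at B3LYP-D3(BJ)/def2-SVP plus 3.5 kcal/mol, allowing 1.0 kcal/mol, as far as that span reaches from the median; what the margin covers is the shift's spread among the counted steps, not the error of either level. On this step: -1.4 kcal/mol plus 3.5 kcal/mol gives 2.1 kcal/mol, against 1.5 kcal/mol at ωB97M-V/def2-TZVP; the difference, 0.6 kcal/mol, is inside the margin.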